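I start with the frontier orbitals of the two molecules in `[CH2:5]=[S+:3][O-:8].c1ccc(C[C:7]#[CH:2])nc1>>c1ccc(C[C:7]2=[CH:2][CH2:5][S:3][O:8]2)nc1`. Partner A is `[CH2:5]=[S+:3][O-:8]`, which bears S3, C5 and O8, and partner B is `[CH:2]#[C:7]Cc1ccccn1`, which bears C2 and C7. The step drawn here, read from left to right, is a 1,3-dipolar cycloaddition of a sulfine (a thiocarbonyl oxide) to an alkyne. Partner A has the HOMO of partner A at -7.3 eV at B3LYP-D3(BJ)/def2-SVP and the LUMO of partner A at -2.3 eV at B3LYP-D3(BJ)/def2-SVP. For partner B, the calculation has the HOMO of partner B at -7.0 eV at B3LYP-D3(BJ)/def2-SVP and the LUMO of partner B at -1.0 eV at B3LYP-D3(BJ)/def2-SVP. Now set each filled orbital against the empty orbital of the other partner. Here the gap from the HOMO of partner A to the LUMO of partner B at B3LYP-D3(BJ)/def2-SVP, 6.3 eV, is larger than the gap from the HOMO of partner B to the LUMO of partner A at B3LYP-D3(BJ)/def2-SVP, 4.7 eV. Which partner hands over charge once they meet? Bond orders are Wiberg bond orders in the IAO basis and charges are IAO charges, at B3LYP-D3(BJ)/def2-SVP. At the saddle point, partner B has given up 0.09 e of charge at the transition state, and partner A has taken up 0.09 e of charge at the transition state.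

Now the drawing. C5 joins C2 and O8 joins C7, so a five-membered ring closes through S3. Two bonds form, C5-C2 and O8-C7. C5-S3 drops to a single bond and C2-C7 drops to a double bond. C7 carries the methylene link to the pyridine ring, and C2 carries one hydrogen. Do the two new bonds grow in step, or does one run ahead? How far along the path does the saddle point sit?

The optimised structure has a single imaginary frequency of 438i cm-1 and C5-C2 at 2.08 Å and O8-C7 at 2.48 Å at the transition state. The closed ring has C5-C2 measuring 1.51 Å at the product end of the path and O8-C7 measuring 1.37 Å. How far has each bond come? C5-C2 stands at 39% of its change in bond order at the transition state, and O8-C7 stands at 19% of its change in bond order. Along the path O8-C7 lags behind C5-C2. As for the path as a whole, the transition state is early, and the path runs in one stage.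

Energies come next. The setting, unless another is named: electronic energy, ωB97M-V/def2-TZVP//B3LYP-D3(BJ)/def2-SVP, the gas phase, with a barrier measured from the complex of the two partners. What does it cost to bend each partner into shape? Partner A takes 12.4 kcal/mol of electronic energy to distort partner A into its transition-state shape at B3LYP-D3(BJ)/def2-SVP in the gas phase. Partner B takes 9.8 kcal/mol of electronic energy to distort partner B into its transition-state shape at B3LYP-D3(BJ)/def2-SVP in the gas phase. Once bent and in contact, the two partners meet with an electronic interaction energy of -13.5 kcal/mol between the two distorted partners at the transition state at B3LYP-D3(BJ)/def2-SVP in the gas phase. How high is the climb from the complex? The calculation gives a barrier that comes to 24.9 kcal/mol in electronic energy above the complex of the two partners at ωB97M-V/def2-TZVP//B3LYP-D3(BJ)/def2-SVP in the gas phase. Where does the step end? It ends with a -49.2 kcal/mol reaction energy in electronic energy between the minima at the two ends of the path at ωB97M-V/def2-TZVP//B3LYP-D3(BJ)/def2-SVP in the gas phase.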